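`C1CC1[N+:1](=[CH2:6])[O-:7].C/[CH:5]=[N:4]/C`

Two bonds have to be made, C6-N4 and O7-C5, and we write the step on the board to see them: `C1CC1[N+:1](=[CH2:6])[O-:7].C/[CH:5]=[N:4]/C>>C[C@H:5]1[O:7][N:1](C2CC2)[CH2:6][N:4]1C`. On the way, C6-N1 drops to a single bond, and N4-C5 drops to a single bond. The step drawn here, read from left to right, is a 1,3-dipolar cycloaddition of a nitrone to an imine.

Let us read the partners slowly. In `[CH2:6]=[N+:1]([O-:7])C1CC1` the nitrogen N1 carries the formal positive charge and has three neighbours: the methylene carbon C6, the oxygen O7 with the formal negative charge, and a cyclopropyl group. In `C/[CH:5]=[N:4]/C` the carbon C5 bears a methyl group and a hydrogen, and the nitrogen N4 bears the second methyl group. C6 has to reach N4, and O7 has to reach C5. In the product `C[C@H:5]1[O:7][N:1](C2CC2)[CH2:6][N:4]1C` we count a five-membered ring, running C5, O7, N1, C6, N4 and back to C5, with the cyclopropyl group still on N1 and a methyl group on each of C5 and N4. The transition state on this path is endo, taking the methyl group as reference, and its reacting atoms form a ring of five.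

Now for how we count. What follows is electronic energy at B3LYP-D3(BJ)/def2-SVP in the gas phase wherever nothing else is named, with each barrier counted from the complex of the two partners. Bond orders are Wiberg bond orders in the IAO basis.

We put our eye on the gap between C6 and N4 and the gap between O7 and C5: at 24% of the stretch of the path in which the bonds change the electronic energy at B3LYP-D3(BJ)/def2-SVP in the gas phase is 12.5 kcal/mol above the complex of the two partners, with C6-N4 at 2.43 Å (bond order 0.11), O7-C5 at 2.29 Å (0.14).

Where does the transition state lie? The transition state lies at 56% of the stretch of the path in which the bonds change. For this step the calculation finds a barrier in electronic energy above the complex of the two partners at B3LYP-D3(BJ)/def2-SVP in the gas phase that comes to 20.6 kcal/mol. Beside it stands a barrier in electronic energy above the complex of the two partners at ωB97M-V/def2-TZVP//B3LYP-D3(BJ)/def2-SVP in the gas phase that comes to 21.2 kcal/mol.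

How far have the bond changes come at that saddle point? Judged by how far the bond changes have come at the transition state, 44% on average (under 40% early, over 60% late), the transition state is central; the per cent of the stretch says where it lies on the way, which is another measure. The path runs in one stage.

Do C6-N4 and O7-C5 change together, or one after the other? Along the path O7-C5 and C6-N4 change together. And which of the two has come further at the transition state? At the transition state, O7-C5 and C6-N4 are about equally far along. At which point of the stretch is each of them half changed? C6-N4 is half changed at 61% of the stretch of the path in which the bonds change, and O7-C5 is half changed at 60% of that stretch.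

Next we look again at C6-N4 and O7-C5: at 75% of the stretch of the path in which the bonds change the electronic energy at B3LYP-D3(BJ)/def2-SVP in the gas phase is 13.8 kcal/mol above the complex of the two partners, with C6-N4 at 1.80 Å (bond order 0.71), O7-C5 at 1.79 Å (0.66).

At 75% of that stretch the path is not yet at its end: the energy there lies 28.1 kcal/mol above the minimum at the product end of the path. The calculation gives a reaction energy of -14.3 kcal/mol in electronic energy between the minima at the two ends of the path at B3LYP-D3(BJ)/def2-SVP in the gas phase.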